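`CO[N@H+:2]1[C-:8]=[C:1]1NO`

N2-C1 has to break. That is the one bond as drawn that goes. I start from `CO[N@H+:2]1[C-:8]=[C:1]1NO` and I want to reach `CO[NH:2][C:8]#[C:1]NO`.

I read the reactant. N2, C8 and C1 sit in a ring of three atoms. N2 carries a positive formal charge, a hydrogen and the methoxy group. C8 carries the negative formal charge and is double-bonded to C1. C1 holds the hydroxyamino group.

I read the product. The ring is gone. N2 stays attached to C8 and is neutral. C8-C1 rises to a triple bond as drawn. The chain is open, with one nitrogen at each end of the alkyne.

At the saddle point the reacting atoms form a ring of three atoms: N2, C8 and C1. Nothing joins and nothing leaves; one molecule goes in and one comes out.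

Now the questions. How high is the climb to open this ring? How much does that number move when the level changes while the structures stay fixed? I leave both open until the energies come.

One convention before any energy: barriers are counted from the minimum at the reactant end of the path; unless something else is named they are given in electronic energy, in the gas phase, at B3LYP-D3(BJ)/def2-SVP.

The structures were optimised at B3LYP-D3(BJ)/def2-SVP. On them, keeping the structures of the saddle point and of the minima on both sides as B3LYP-D3(BJ)/def2-SVP gave them, the barrier in electronic energy above the minimum at the reactant end of the path in the gas phase is 10.0 kcal/mol at B3LYP-D3(BJ)/def2-SVP, 11.5 kcal/mol at M06-2X/def2-TZVP and 10.0 kcal/mol at ωB97M-V/def2-TZVP.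

Next, the reaction energies, in the same order of levels. The geometry's own level gives a reaction energy in electronic energy between the minima at the two ends of the path at B3LYP-D3(BJ)/def2-SVP in the gas phase that comes to -41.1 kcal/mol. Then comes a reaction energy in electronic energy between the minima at the two ends of the path at M06-2X/def2-TZVP//B3LYP-D3(BJ)/def2-SVP in the gas phase that comes to -36.9 kcal/mol. The third entry is a reaction energy in electronic energy between the minima at the two ends of the path at ωB97M-V/def2-TZVP//B3LYP-D3(BJ)/def2-SVP in the gas phase that comes to -36.0 kcal/mol.

Now the shifts of the barrier. Set against B3LYP-D3(BJ)/def2-SVP, M06-2X/def2-TZVP//B3LYP-D3(BJ)/def2-SVP raises the barrier, counted from the minimum at the reactant end of the path, by 1.5 kcal/mol, both in electronic energy in the gas phase. Set against B3LYP-D3(BJ)/def2-SVP, ωB97M-V/def2-TZVP//B3LYP-D3(BJ)/def2-SVP moves the barrier, counted from the minimum at the reactant end of the path, by 0.0 kcal/mol, which counts as about the same, both in electronic energy in the gas phase.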